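`C[C@H:2]1[CH:8]=[C:9](c2ccccc2)[CH2:6][S:5]1(=O)=O`

C2-S5 and C6-S5 are the two bonds to break in `C[C@H:2]1[CH:8]=[C:9](c2ccccc2)[CH2:6][S:5]1(=O)=O>>C/[CH:2]=[CH:8]\[C:9](c1ccccc1)=[CH2:6].O=[S:5]=O`. As drawn, from left to right, this step is a cheletropic loss of sulfur dioxide from a 3-sulfolene to a diene. No bond forms between atoms that are unbonded on the left. Note to self: get the skeleton straight. The left side is one molecule, a five-membered ring of four carbons and one sulfur. S5 is bonded to C2 and C6, C2 to C8, and C6 to C9, and the ring double bond is C8-C9. C2 carries a methyl group and one hydrogen and is a stereocentre as drawn. C8 has one hydrogen, C9 carries the phenyl group, and C6 is a methylene with two hydrogens. S5 has two oxygens, each doubly bonded to it. The right side is two separate molecules. One is an open chain of four carbons, running C2, C8, C9, C6, with the methyl group on one end and a methylene end at C6. The other is sulfur dioxide: S5 with its two oxygens and no carbon partner. In the chain, C2-C8 rises to a double bond, C9-C6 rises to a double bond, and C8-C9 drops to a single bond. The methyl group and C9 are drawn cis across C2-C8. Both levels are run on one set of geometries, from B3LYP-D3(BJ)/def2-SVP; reaction energies are differences between the separate, relaxed molecules of the two sides; the energies are electronic, in the gas phase. For this step the calculation gives a reaction energy of 12.8 kcal/mol at B3LYP-D3(BJ)/def2-SVP and of 16.9 kcal/mol at B3LYP-D3(BJ)/def2-TZVP; that is a shift of +4.1 kcal/mol. Among the 493 steps counted for this class, the median shift is +4.1 kcal/mol and eight of ten fall between +2.3 kcal/mol and +5.6 kcal/mol; among those counted, this step lies inside that span. With a further step of this class in hand, the class's rule gives its reaction energy at B3LYP-D3(BJ)/def2-TZVP as the one at B3LYP-D3(BJ)/def2-SVP plus 4.1 kcal/mol; the margin is 1.8 kcal/mol (how far the span above reaches from its median); the margin tells how well the one level can stand in for the other in this class, not how accurate either is. Worked on this step, 12.8 kcal/mol plus 4.1 kcal/mol makes 16.9 kcal/mol: the value at B3LYP-D3(BJ)/def2-TZVP, to the tenth.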